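`CC(=O)OC[N+:9]([B-:7](F)(F)[CH2:6][CH:2]=[CH2:1])=[CH2:3]`

Start with the ring: at the saddle point the reacting atoms C1, C2, C6, B7, N9 and C3 form a ring of six, a boat. The step as drawn: `CC(=O)OC[N+:9]([B-:7](F)(F)[CH2:6][CH:2]=[CH2:1])=[CH2:3]>>CC(=O)OC[N:9]([B:7](F)F)[CH2:3][CH2:1][CH:2]=[CH2:6]`. As drawn, from left to right, this step is a transfer of the allyl group from boron to the imine carbon within the adduct of an allylborane with an imine, over a ring of six, giving an aminoborane. Reactant, for my notes: B7 carries a formal negative charge and bears two fluorines, the methylene carbon C6 and N9. N9 carries a formal positive charge, is double-bonded to C3, a methylene end, and also bears the acetoxymethyl group. Along the allyl group, C6 is joined by a single bond to C2, and C2 carries the double bond to the terminal methylene C1. Now the bond changes. C6-B7 breaks, which takes the allyl group off boron. C1-C3 forms, a new carbon-carbon bond. C2-C6 rises to a double bond. C1-C2 drops to a single bond. N9-C3 drops to a single bond as well. The product has no formal charges. N9 now bears a chain of four carbons, running C3, C1, C2, C6, with the double bond at its far end and C6 as the terminal methylene. B7 now bears just the two fluorines and N9. Both barriers start from the reactant at its lowest located minimum; B3LYP-D3(BJ)/def2-SVP is the level of geometries, harmonic frequencies and energies alike; the gas is ideal, 1 atm, 298.15 K; in this class one molecule passes through the saddle point. To the electronic barrier are added the changes in zero-point energy and thermal enthalpy and the entropy term, which is minus the temperature times the change in entropy. This step has an electronic barrier of 10.0 kcal/mol; in free energy it stands at 11.7 kcal/mol: a correction of +1.7 kcal/mol. The corrections of 192 counted steps of the class have a median of +1.6 kcal/mol; four fifths lie from +1.0 kcal/mol to +2.4 kcal/mol; the step told here lies inside that range. An estimate for a further step of the class: its electronic barrier and 1.6 kcal/mol on top, give or take 0.8 kcal/mol; at least four counted steps in five bear that out. For this step the sum is 11.6 kcal/mol, the computed barrier 11.7 kcal/mol: a gap of 0.1 kcal/mol, inside the margin.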